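`C#[C:3][CH:9](N)[CH2:5][C:2](=O)NC`

Let us start at the board with the bonds. C2-C3 forms. C9-C3 breaks, and C5-C2 breaks as well. C9-C5, drawn single in the reactant, rises to a double bond in one of the products.

Here is the whole change with its labels: `C#[C:3][CH:9](N)[CH2:5][C:2](=O)NC>>N[CH:9]=[CH2:5].C#[C:3][C:2](=O)NC`. The reactant `C#[C:3][CH:9](N)[CH2:5][C:2](=O)NC` carries an ethynyl group and an amino group on C9. C9 is joined to the methylene carbon C5, and C5 is joined to the amide carbonyl carbon C2. C3 is the alkyne carbon that is attached to C9. On the product side we have two molecules: `[CH2:5]=[CH:9]N`, which keeps C9, C5 and the amino group, and `C#[C:3][C:2](=O)NC`, in which C3 sits directly on C2. So the ethynyl group leaves C9 and ends up on the carbonyl carbon, while the two carbons in the middle are cut out as an enamine. The reacting atoms C2, C3, C9 and C5 form a ring of four atoms at the transition state.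

What do we want to know? How high is the barrier? Where on the path does the transition state lie? And do the three bonds change together, or one after the other?

Two conventions, so that we all read the numbers alike. For the bonds, by bond order is meant the Wiberg bond order in the IAO basis, by charge the IAO charge. For the energies, energies are given in electronic energy at B3LYP-D3(BJ)/def2-SVP in the gas phase, unless something else is named, and a barrier is counted from the minimum at the reactant end of the path.

Now we walk along the path from the reactant end. We watch C3 and its two partners, C9 on one side and C2 on the other, and we keep an eye on the link from C5 to the carbonyl carbon. In the calculation, at 26% of the stretch of the path in which the bonds change the electronic energy at B3LYP-D3(BJ)/def2-SVP in the gas phase is 66.4 kcal/mol above the minimum at the reactant end of the path, with C2-C3 at 2.06 Å (bond order 0.27), C9-C3 at 2.02 Å (0.51), C5-C2 at 1.53 Å (0.93).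

Where is the top? We find that the transition state comes at 41% of the stretch of the path in which the bonds change. The climb to it comes out as a 73.0 kcal/mol barrier in electronic energy above the minimum at the reactant end of the path at B3LYP-D3(BJ)/def2-SVP in the gas phase. The second level, on the same geometry, yields a 74.9 kcal/mol barrier in electronic energy above the minimum at the reactant end of the path at ωB97M-V/def2-TZVP//B3LYP-D3(BJ)/def2-SVP in the gas phase.

Beyond the top, the thing to look at is the carbonyl carbon C2. It now has C3 on one side and still C5 on the other. How do these two contacts stand on the way to the products? The computed path says that at 74% of the stretch of the path in which the bonds change the electronic energy at B3LYP-D3(BJ)/def2-SVP in the gas phase is 55.3 kcal/mol above the minimum at the reactant end of the path, with C2-C3 at 1.51 Å (bond order 0.95), C9-C3 at 2.63 Å (0.01), C5-C2 at 1.80 Å (0.57).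

That leaves the question of sequence for the bond between C5 and C2. Against the new bond, along the path C5-C2 lags behind C2-C3.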